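`C[O:1][C:9][O:3]C.CN(C)C(=O)[C:6](C)=[CH2:8]>>CN(C)C(=O)[C@@:6]1(C)[C:9]([O:1]C)([O:3]C)[CH2:8]1`

`CO[C:9][O:1]C.CS(=O)(=O)[C:6](C)=[CH2:8]>>CO[C:9]1([O:1]C)[CH2:8][C@@:6]1(C)S(C)(=O)=O`

The pair shown is made of two reactions of a single class: from left to right as drawn, an addition of a singlet carbene to an alkene (cyclopropanation) each time.

The single change between the two structures is the group on C6: in the dimethylcarbamoyl member a dimethylcarbamoyl group is attached there through its carbonyl carbon, and in the methylsulfonyl member a methylsulfonyl group is attached there through sulfur. On the left-hand side of each reaction stand two separate molecules. One is a carbene whose divalent carbon, C9, bears two methoxy groups. The other is an alkene with the double bond C8-C6, in which C8 is a terminal methylene carbon and C6 bears a methyl group and the changed group. On the right-hand side stands one molecule, which holds a three-membered ring of C6, C8 and C9. The right-hand side has two bonds that the left-hand side lacks, C9-C8 and C9-C6. The double bond C8-C6 drops to a single bond, and no pair of atoms bonded on the left-hand side is left unbonded on the right. The changed group sits directly on C6, one of the atoms whose bonds change, on both sides of each reaction: on an alkene carbon on the left, on a ring carbon on the right.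

The same structures, those optimised in the gas phase, are used in both media; lower means further towards the negative; at 1.0 kcal/mol or less apart, two reaction energies are too close to call; one definition serves both members: right-hand side less left-hand side, taken between the separate, relaxed molecules of the two sides; neither the kind of energy nor the level changes: each number is an electronic reaction energy at B3LYP-D3(BJ)/def2-SVP.

The dimethylcarbamoyl member's reaction energy in the gas phase amounts to -42.6 kcal/mol, the methylsulfonyl member's to -45.1 kcal/mol: a difference of 2.5 kcal/mol, and the methylsulfonyl member lies lower.

In a conductor-like polarizable continuum model of acetonitrile, -38.9 kcal/mol is computed as the reaction energy of the dimethylcarbamoyl member, -40.3 kcal/mol as that of the methylsulfonyl member; the difference comes to 1.4 kcal/mol, and the lower value belongs to the methylsulfonyl member.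

Subtracting the dimethylcarbamoyl member's reaction energy from the methylsulfonyl member's gives the energy of a formal exchange: the methylsulfonyl member's reaction forwards, the dimethylcarbamoyl member's backwards.

The step from the gas phase to the conductor-like model of acetonitrile changes the reaction energy of the dimethylcarbamoyl member by +3.7 kcal/mol and that of the methylsulfonyl member by +4.8 kcal/mol; that takes the difference from -2.5 kcal/mol to -1.4 kcal/mol: a change of 1.1 kcal/mol.

In this class, where 106 pairs of 78 reactions are counted, a pair's difference changes by a median of 0.2 kcal/mol, against 0.4 kcal/mol for a reaction energy alone, both as sizes; in eight pairs out of ten the change is 0.5 kcal/mol or less; a lower member is named in the gas phase in 65 pairs; in the conductor-like model of acetonitrile that member stays lower in 64, gives way in none, and the call is too close in 1; this pair was itself counted.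

For one more pair from the class, the difference in the gas phase is kept as the estimate in the conductor-like model of acetonitrile, with 0.5 kcal/mol either way covering eight cases out of ten; the lower member stays the lower in 64 of 65 pairs that can be ranked; single reaction energies are shifted at least twice as much, 0.4 kcal/mol against 0.2 kcal/mol in the median; the accuracy of the continuum model is not what these counts test.

This pair: a change of 1.1 kcal/mol in the difference, outside the 0.5 kcal/mol that covers eight pairs in ten; and the methylsulfonyl member keeps the lower reaction energy from the gas phase to the conductor-like model of acetonitrile.

How often such an estimate holds was counted on some computed cases of the class; for further cases it may hold less often.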